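A first look at the step `O=c1o[cH:8][cH:3][cH:2][cH:5]1.COC(=O)[C:7]#[C:1]C(F)(F)F>>COC(=O)[C:7]1=[C:1](C(F)(F)F)[C@H:5]2C(=O)O[C@@H:8]1[CH:3]=[CH:2]2` would suggest a reluctant ring on one side, a ring that should resist reaction even against the strongly activated alkyne on the other. The step drawn here, read from left to right, is a Diels-Alder reaction of a 2-pyrone with an alkyne. Partner A is `O=c1[cH:5][cH:2][cH:3][cH:8]o1`, which bears C2, C3, C5 and C8, and partner B is `COC(=O)[C:7]#[C:1]C(F)(F)F`, which bears C1 and C7.

Read off the drawing, C5 stands next to the lactone carbonyl carbon, C8 is bonded to the ring oxygen, C1 carries the trifluoromethyl group and C7 carries the ester group. Two new bonds form, C5-C1 and C8-C7, and the ring closes into a bicycle with C5 and C8 as bridgeheads. The ring oxygen and the carbonyl carbon stay in place as a two-atom bridge between C8 and C5. C2-C3 rises to a double bond, C5-C2 and C3-C8 drop to single bonds, and C1-C7 drops to a double bond. The ester group and the trifluoromethyl group stay on C7 and C1 and end up on that new double bond.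

The forecaster reasoned that alkynes are less reactive than alkenes because the forming bonds must pull the linear carbons out of line. The two groups on the alkyne should lower its empty orbital and help. The forecaster argued that the ring oxygen donates into the ring at C8 and, mistakenly, that C8 is therefore the more nucleophilic end; that donation in fact makes the far end, C5, the more nucleophilic one. The forecaster mistakenly reasoned that C7 should be the better acceptor because the ester group conjugates directly with it; that conjugation in fact makes the far carbon, C1, the better acceptor. The trifluoromethyl group was thought to act only inductively. On the forecaster's premises, C8-C7 should run somewhat ahead and be the shorter forming bond at the transition state. C5-C1 should lag and be the longer one. The transition state should sit roughly central on the path. The forecaster concluded with one figure for the barrier and one length for each forming bond.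

The calculation takes up these questions in turn, energy before geometry. The level is ωB97M-V/def2-TZVP//B3LYP-D3(BJ)/def2-SVP in the gas phase and the energies are given in electronic energy, unless something else is named; a barrier is counted from the separated molecules. The path has a single stage, and its saddle point carries a single imaginary frequency of 386i cm-1. Between the two ends of the step lies a reaction energy in electronic energy between the separate, relaxed molecules of the two sides at ωB97M-V/def2-TZVP//B3LYP-D3(BJ)/def2-SVP in the gas phase that comes to -47.4 kcal/mol. The height of the saddle point splits into a part for each partner and a part for their contact. The 16.7 kcal/mol of electronic energy to distort partner A, the 13.6 kcal/mol of electronic energy to distort partner B and the electronic interaction energy of -18.5 kcal/mol between them add up to the barrier of 11.8 kcal/mol in electronic energy above the separated molecules at B3LYP-D3(BJ)/def2-SVP in the gas phase. The electronic distortion energy of partner B at B3LYP-D3(BJ)/def2-SVP in the gas phase, 13.6 kcal/mol, is smaller than that of partner A, 16.7 kcal/mol. Changing the functional on the same geometries gives a series of heights. The barrier in electronic energy above the separated molecules in the gas phase, always with the saddle point and the minima on both sides as optimised at B3LYP-D3(BJ)/def2-SVP, comes to 11.8 kcal/mol at B3LYP-D3(BJ)/def2-SVP, 14.3 kcal/mol at M06-2X/6-311+G(d,p), 13.5 kcal/mol at M06-2X/6-31G(d), 19.3 kcal/mol at ωB97X-D/def2-TZVP and 16.2 kcal/mol at ωB97M-V/def2-TZVP. The blind forecast of 23.0 kcal/mol for the barrier in electronic energy above the separated molecules at ωB97M-V/def2-TZVP//B3LYP-D3(BJ)/def2-SVP in the gas phase came out 6.8 kcal/mol too high.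

The geometry of the saddle point comes next. The new bond on the trifluoromethyl side appears as C5-C1 measuring 2.15 Å at the transition state, beside C5-C1 measuring 1.52 Å at the product end of the path. The blind forecast of 2.35 Å for C5-C1 at the transition state came out 0.20 Å too long. On the ester side stands C8-C7 measuring 2.33 Å, beside C8-C7 measuring 1.53 Å at the product end of the path. The blind forecast of 2.18 Å for C8-C7 at the transition state came out 0.15 Å too short, which counts as a hit. But the forecast that C8-C7 would run ahead and be the shorter forming bond does not hold: C5-C1 is the shorter one.

The last question concerns the place of the saddle point on the path. Charges are IAO charges and bond orders are Wiberg bond orders in the IAO basis, at B3LYP-D3(BJ)/def2-SVP. The two new bonds carry C5-C1 with a bond order of 0.36 at the transition state and C8-C7 with a bond order of 0.26. Around the ring, the saddle point has C2-C3 with a bond order of 1.44, C5-C2 with a bond order of 1.37 and C3-C8 with a bond order of 1.40. The alkyne carbons are joined by C1-C7 with a bond order of 2.35. C5-C1 has made 36% of its change in bond order, and C8-C7 has made 27% of its change in bond order. The two forming bonds have made 32% of their change in bond order on average. The blind forecast that the transition state would be central does not hold: this is an early transition state.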